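Notes to self on `C/[N+:6]([CH2-:5])=[CH:1]\C#N.N#CC[CH:9]=[CH2:4]>>C[N:6]1[CH2:5][C@@H:9](CC#N)[CH2:4][C@H:1]1C#N`, starting from what the drawings show. In `C/[N+:6]([CH2-:5])=[CH:1]\C#N` the reacting carbons are C1 and C5, both attached to N6. C1 carries a cyano group and a hydrogen; C5 is a bare methylene end with the formal negative charge; N6 carries a methyl group and the formal positive charge. In `N#CC[CH:9]=[CH2:4]` the alkene carbons are C4 and C9. C4 is the terminal methylene; C9 carries the cyanomethyl side chain, so the nitrile of this partner is one carbon removed from the double bond.

Comparing with `C[N:6]1[CH2:5][C@@H:9](CC#N)[CH2:4][C@H:1]1C#N`: C1-C4 forms and C5-C9 forms. The product ring is five-membered and holds one nitrogen. C4-C9 drops to a single bond, and so does C1-N6. The cyano-bearing carbon joins the unsubstituted alkene end, and the bare methylene joins the substituted one. The transition state has the endo shape.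

Questions to carry along the path. Where in the stretch of bond changes does the transition state lie? How high is it? Is one of the two new bonds further along than the other at the top? Does the path have a stop anywhere between the ends?

Conventions, so I don't have to look them up again: by bond order is meant the Wiberg bond order in the IAO basis, by charge the IAO charge. Also, unless something else is named, an energy here is an electronic energy at B3LYP-D3(BJ)/def2-SVP in the gas phase, and a barrier is counted from the complex of the two partners.

Start near the reactant end and look at the two carbon-carbon gaps across the partners: at 26% of the stretch of the path in which the bonds change the electronic energy at B3LYP-D3(BJ)/def2-SVP in the gas phase is 4.5 kcal/mol above the complex of the two partners, with C1-C4 at 2.54 Å (bond order 0.17), C5-C9 at 2.50 Å (0.18).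

Next thing to find is the top of the profile. According to the calculation, the transition state comes at 39% of the stretch of the path in which the bonds change. The geometry to remember there is the pair of new-bond distances: at 39% of the stretch of the path in which the bonds change the electronic energy at B3LYP-D3(BJ)/def2-SVP in the gas phase is 5.5 kcal/mol above the complex of the two partners, with C1-C4 at 2.41 Å (bond order 0.28), C5-C9 at 2.34 Å (0.31). On how to classify that position, judged by how far the bond changes have come, the transition state is early. On the comparison of the two new bonds, C5-C9 and C1-C4 are about equally far along at the transition state.

Now the height. The path's own level yields a 5.5 kcal/mol barrier in electronic energy above the complex of the two partners at B3LYP-D3(BJ)/def2-SVP in the gas phase. A single-point energy on the same geometries comes out as a 7.1 kcal/mol barrier in electronic energy above the complex of the two partners at ωB97M-V/def2-TZVP//B3LYP-D3(BJ)/def2-SVP in the gas phase.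

Past the top, the marker worth noting for each new bond is its midpoint of change. In the computed bond orders, C1-C4 is half changed at 56% of the stretch of the path in which the bonds change, and C5-C9 is half changed at 52% of that stretch.

On the question of a stop along the way, the path has a single stage.

Last, go to the product end and look again at the same two distances, now as ring bonds, and at where the energy has got to: at 99% of the stretch of the path in which the bonds change the electronic energy at B3LYP-D3(BJ)/def2-SVP in the gas phase is 34.7 kcal/mol below the complex of the two partners, with C1-C4 at 1.75 Å (bond order 0.88), C5-C9 at 1.62 Å (0.94).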